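`C[c:6]1[c:3](O)o[c:1](=O)[nH:4]1`

What do the two reactants have in common? Each is a five-membered ring holding N4, C1, a ring oxygen, C3 and C6. C1 bears a carbonyl oxygen, N4 a hydrogen, C6 a methyl group. The hydroxy member is `C[c:6]1[c:3](O)o[c:1](=O)[nH:4]1` and the methyl member is `C[c:3]1o[c:1](=O)[nH:4][c:6]1C`.

What has to happen? In the product `[H]/[N:4]=[C:6](\C)[C:3]1(O)O[C:1]1=O` a three-membered ring holds C1, C3 and the ring oxygen. C1-C3 forms and N4-C1 breaks. N4, C6, C3 and C1 are the four reacting atoms, and they form a ring of four at the transition state. The methyl member gives `[H]/[N:4]=[C:6](\C)[C:3]1(C)O[C:1]1=O` by the same changes.

Where does the one change sit? It is the group on C3, a hydroxy group in one reactant and a methyl group in the other. C3 is an atom that takes up a new bond.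

What would one expect from the structures alone? The forecaster reasoned that C3 changes its surroundings more than any other atom, going from a planar ring carbon to a tetrahedral one. It thought that a methyl group would give this carbon only weak help. A hydroxy group would give C3 two oxygen neighbours, and the forecaster argued that lone pair donation between them should stabilise the transition state. Against this, the forecaster judged that the hydroxy group should also stabilise the reactant ring by donation, but it expected that effect to be outweighed.

How are the energies counted? By this convention: barriers are counted from the reactant as the data set optimised it on its own; unless something else is named they are given in electronic energy, in the gas phase, at B3LYP-D3/TZVP. The energies are the RGD1 data set's own, at B3LYP-D3/TZVP; the set assigned each saddle point to its reaction with a trained classifier and reports no path followed from any of them at a DFT level; bond orders and charges are ours, at B3LYP-D3(BJ)/def2-SVP on the data set's geometries.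

What does the change on C3 do to the barrier? The calculation gives that the barrier in electronic energy at B3LYP-D3/TZVP in the gas phase (above the reactant as the data set optimised it on its own) of the hydroxy member lies 1.9 kcal/mol below that of the methyl member. On which of the two barriers stands where: the blind forecast that the hydroxy member would have the lower barrier holds: the barrier in electronic energy at B3LYP-D3/TZVP in the gas phase (above the reactant as the data set optimised it on its own) for the methyl member, 80.5 kcal/mol, is higher than that for the hydroxy member, 78.6 kcal/mol. On the size of the gap: the blind forecast of 2.5 kcal/mol for the gap by which the hydroxy member would lie below the other, both barriers taken in electronic energy at B3LYP-D3/TZVP in the gas phase (above the reactant as the data set optimised it on its own), came out 0.6 kcal/mol too large, which counts as a hit.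

What do the saddle points look like? A word on the quantities: the charges are IAO charges and the bond orders are of Wiberg's kind, in the IAO basis, at B3LYP-D3(BJ)/def2-SVP on the data set's geometries. The new bond at C3 is the one to ask about, set beside the breaking bond. The calculation finds that at the transition state of the hydroxy member, C1-C3 is less advanced than N4-C1, and at the transition state of the methyl member, N4-C1 is further along than C1-C3.

How evenly do the bonds change? The calculation gives that the synchronicity at the transition state of the methyl member, 0.82, is larger than that at the transition state of the hydroxy member, 0.69.

What charge sits on the carbon with the varied group? Here the charge on C3 at the transition state of the hydroxy member, 0.10 e, is more positive than that at the transition state of the methyl member, 0.01 e.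

What is alike in both? The calculation finds that the two members are about the same in the mean share of their change in bond order that the two forming and breaking bonds have made, the charge on C1 and the charge on N4, all at the transition state, and the transition state is central in both members.

What does the product side cost? The calculation gives that the reaction energy in electronic energy at B3LYP-D3/TZVP in the gas phase (between the molecules of the two sides, each as the data set optimised it on its own) for the methyl member, 39.1 kcal/mol, is higher than that for the hydroxy member, 35.1 kcal/mol.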